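`C[C:1]1=[CH:9]CCC[C@H:6]1[N:3]=[N+:2]=[N-:7]`

Which groups sit on or next to the reacting atoms? On a six-membered carbon ring, an azide group stands on C6, and the neighbouring ring atom C1 carries a methyl group and the ring double bond to C9: `C[C:1]1=[CH:9]CCC[C@H:6]1[N:3]=[N+:2]=[N-:7]>>C[C:1]1=[CH:6]CCC[C@@H:9]1[N:7]=[N+:2]=[N-:3]`.

The step drawn here, read from left to right, is a [3,3]-sigmatropic shift of an allylic azide (Winstein rearrangement). The two sides of this step are mirror images of one molecule, which a drawing without stereo marks does not show: the step is degenerate.

What stands at each end of the allylic unit in the reactant? C6 bears one hydrogen and N3, the atom through which the azide group is bound; N2 is the central atom of that group and N7 its free end. C9 bears one hydrogen and a ring methylene group, a further ring methylene group stands on C6, and one more methylene group lies between those two.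

Which bonds change between these atoms? N3-C6 breaks and N7-C9 forms. C1-C9 drops to a single bond and C6-C1 rises to a double bond.

What becomes of the azide group? In the product N7 is the atom bound to the ring, and N3 is the free end of the group.

Every barrier is taken from the reactant at its lowest located minimum; every structure stays as optimised in the gas phase; a solvent model changes the energy alone; every barrier here is an electronic energy at B3LYP-D3(BJ)/def2-SVP. In the gas phase this step's barrier is 24.3 kcal/mol; in a conductor-like polarizable continuum model of acetonitrile it is 21.9 kcal/mol; that makes a shift of -2.4 kcal/mol. Among the steps counted for the class, 140 in all, this change of medium moves the barrier by -1.7 kcal/mol in the median; -2.6 kcal/mol to -0.7 kcal/mol covers eight of ten steps; this step, itself not counted, lies within that span; most steps with a note of their own were left out of such counts, and so was this one. When a further step of the class is taken up, the barrier in the conductor-like model of acetonitrile is estimated as the one in the gas phase less 1.7 kcal/mol; the margin on that is 1.0 kcal/mol (so far does the span reach from its median); the margin tells how well the one medium's barrier can stand in for the other's, nothing on the continuum model's accuracy; more than half of the median shift is margin here (1.0 kcal/mol of 1.7 kcal/mol): the direction carries to a further step, the size much less so. This step's barrier by the rule is 24.3 kcal/mol less 1.7 kcal/mol, which is 22.6 kcal/mol, beside 21.9 kcal/mol computed in the conductor-like model of acetonitrile; the gap, 0.7 kcal/mol, lies inside the margin; without the 1.7 kcal/mol of the rule the gap is 2.4 kcal/mol.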